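What can be read off the drawing before any energy is asked for? The diene `[CH2:3]=[CH:4]/[CH:7]=[CH:9]/OC` carries a methoxy group on C9 and ends in an unsubstituted methylene at C3. Its partner `CO/[CH:1]=[CH:2]/[N+](=O)[O-]` carries a methoxy group on C1 and a nitro group on C2. Two bonds form, C3-C1 and C9-C2, so a six-membered ring closes, giving `CO[C@H:1]1[CH2:3][CH:4]=[CH:7][C@@H:9](OC)[C@@H:2]1[N+](=O)[O-]`. In that ring C4-C7 rises to a double bond, while C3-C4, C7-C9 and C1-C2 each drop to a single bond. The reacting atoms form a ring of six at the saddle point, in the exo shape.

How high should the climb be? The forecaster reasoned that the methoxy group of the diene pushes electron density toward C3 and that the nitro group draws it away from C1. It reasoned that the methoxy group on C1 feeds density back into the nitroalkene and would dull its appetite for electrons. The diene would also have to pay for leaving its extended form. For the reaction energy the forecaster thought that trading two pi bonds for two sigma bonds should release much energy, and that lost conjugation and three neighbouring substituents would take some of it back.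

A number needs a convention before it means anything: energies are given in electronic energy at ωB97M-V/def2-TZVP//B3LYP-D3(BJ)/def2-SVP in the gas phase, unless something else is named, and a barrier is counted from the separated molecules. In that convention the saddle point stands at a barrier of 18.9 kcal/mol in electronic energy above the separated molecules at ωB97M-V/def2-TZVP//B3LYP-D3(BJ)/def2-SVP in the gas phase. On this height, the blind forecast of 19.0 kcal/mol for the barrier in electronic energy above the separated molecules at ωB97M-V/def2-TZVP//B3LYP-D3(BJ)/def2-SVP in the gas phase lies 0.1 kcal/mol over the calculated value and counts as a hit. The blind forecast of -33.0 kcal/mol for the reaction energy in electronic energy between the separate, relaxed molecules of the two sides at ωB97M-V/def2-TZVP//B3LYP-D3(BJ)/def2-SVP in the gas phase lies 6.8 kcal/mol over the calculated value.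

Which kind of energy is meant? With the vibrational ground state included, going from electronic energy to electronic energy with zero-point energy at B3LYP-D3(BJ)/def2-SVP in the gas phase raises the barrier, counted from the separated molecules, by 1.3 kcal/mol. The enthalpy of activation is the difference in heat content between the saddle point and its starting point, thermal terms included. For it, going from electronic energy to enthalpy at B3LYP-D3(BJ)/def2-SVP in the gas phase moves the barrier, counted from the separated molecules, by 0.7 kcal/mol, which counts as about the same. The free energy is another matter: going from electronic energy to free energy (harmonic, 1 atm) at B3LYP-D3(BJ)/def2-SVP in the gas phase raises the barrier, counted from the separated molecules, by 14.6 kcal/mol. What of the low modes and the standard state? Treating both, going from electronic energy to free energy (low modes after Grimme, 1 M) at B3LYP-D3(BJ)/def2-SVP in the gas phase raises the barrier, counted from the separated molecules, by 13.3 kcal/mol. Keeping the harmonic treatment, the calculation arrives at a barrier of 31.6 kcal/mol in free energy (harmonic, 1 M) above the separated molecules at ωB97M-V/def2-TZVP//B3LYP-D3(BJ)/def2-SVP in the gas phase.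

From where is the count taken? If the two partners are allowed to meet beforehand, the same saddle point shows a barrier of 20.9 kcal/mol in electronic energy above the complex of the two partners at ωB97M-V/def2-TZVP//B3LYP-D3(BJ)/def2-SVP in the gas phase.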